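For the step `O=C1CC[N+:6](=[CH2:3])[N-:7]1.[CH:9]#[CH:1]>>O=C1CC[N:6]2[CH2:3][CH:9]=[CH:1][N:7]12`, how high is the barrier at the level where the structures were optimised, and how far does that number differ at other levels on those structures?

The left-hand molecule, `[CH2:3]=[N+:6]1CCC(=O)[N-:7]1`, is a five-membered ring with two adjacent nitrogens. N6 carries the formal positive charge and a methylene end, C3, bonded to it by a double bond. N7 carries the formal negative charge and is bonded to the carbonyl carbon of the ring. Two ring methylene groups link that carbonyl carbon back to N6. The partner, `[CH:9]#[CH:1]`, has only a hydrogen on each of C9 and C1.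

The new bonds are C3-C9 and N7-C1. C3-N6 drops to a single bond, and C9-C1 is drawn triple on the left and double on the right. The product, `O=C1CC[N:6]2[CH2:3][CH:9]=[CH:1][N:7]12`, holds a second five-membered ring, made of N6, C3, C9, C1 and N7, which shares both nitrogens with the original ring.

As drawn, from left to right, this step is a 1,3-dipolar cycloaddition of an azomethine imine to an alkyne.

What barrier and what reaction energy belong to this step? The saddle point and the minima on both sides were optimised at B3LYP-D3(BJ)/def2-SVP, and each further level is a single point on those structures. Here the level is B3LYP-D3(BJ)/def2-SVP in the gas phase, energies are told in electronic energy and a barrier is measured from the separated molecules, save where something else is named.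

The calculation gives a barrier of 5.5 kcal/mol above the separated molecules, in electronic energy at B3LYP-D3(BJ)/def2-SVP in the gas phase. For the two sides it finds a reaction energy that comes to -62.1 kcal/mol between the separate, relaxed molecules of the two sides, in electronic energy at B3LYP-D3(BJ)/def2-SVP in the gas phase.

What comes out when the basis set alone is changed? The single point carries a barrier of 9.1 kcal/mol above the separated molecules, in electronic energy at B3LYP-D3(BJ)/def2-TZVP//B3LYP-D3(BJ)/def2-SVP in the gas phase. Its counterpart for the whole step is a reaction energy that comes to -53.3 kcal/mol between the separate, relaxed molecules of the two sides, in electronic energy at B3LYP-D3(BJ)/def2-TZVP//B3LYP-D3(BJ)/def2-SVP in the gas phase. From B3LYP-D3(BJ)/def2-SVP to B3LYP-D3(BJ)/def2-TZVP//B3LYP-D3(BJ)/def2-SVP the barrier, counted from the separated molecules, rises by 3.6 kcal/mol; both barriers are in electronic energy in the gas phase.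

Next in line is B3LYP/6-31G(d). This single point yields a barrier of 10.2 kcal/mol above the separated molecules, in electronic energy at B3LYP/6-31G(d)//B3LYP-D3(BJ)/def2-SVP in the gas phase. Between the two sides stands a reaction energy that comes to -57.2 kcal/mol between the separate, relaxed molecules of the two sides, in electronic energy at B3LYP/6-31G(d)//B3LYP-D3(BJ)/def2-SVP in the gas phase. From B3LYP-D3(BJ)/def2-SVP to B3LYP/6-31G(d)//B3LYP-D3(BJ)/def2-SVP the barrier, counted from the separated molecules, rises by 4.7 kcal/mol; both barriers are in electronic energy in the gas phase.

A change of functional alone leads to PBE0-D3(BJ)/def2-SVP. Here the step has a barrier of 3.7 kcal/mol above the separated molecules, in electronic energy at PBE0-D3(BJ)/def2-SVP//B3LYP-D3(BJ)/def2-SVP in the gas phase. The two sides are separated by a reaction energy that comes to -71.8 kcal/mol between the separate, relaxed molecules of the two sides, in electronic energy at PBE0-D3(BJ)/def2-SVP//B3LYP-D3(BJ)/def2-SVP in the gas phase. From B3LYP-D3(BJ)/def2-SVP to PBE0-D3(BJ)/def2-SVP//B3LYP-D3(BJ)/def2-SVP the barrier, counted from the separated molecules, falls by 1.8 kcal/mol; both barriers are in electronic energy in the gas phase.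

What do the remaining two levels give? The single point at M06-2X/6-31G(d) has a barrier of 6.5 kcal/mol above the separated molecules, in electronic energy at M06-2X/6-31G(d)//B3LYP-D3(BJ)/def2-SVP in the gas phase. For the two sides there is a reaction energy that comes to -64.2 kcal/mol between the separate, relaxed molecules of the two sides, in electronic energy at M06-2X/6-31G(d)//B3LYP-D3(BJ)/def2-SVP in the gas phase. From B3LYP-D3(BJ)/def2-SVP to M06-2X/6-31G(d)//B3LYP-D3(BJ)/def2-SVP the barrier, counted from the separated molecules, moves by 1.0 kcal/mol: the two values count as about the same; both barriers are in electronic energy in the gas phase.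

The list closes with ωB97X-D/6-311+G(d,p). This single point carries a barrier of 9.7 kcal/mol above the separated molecules, in electronic energy at ωB97X-D/6-311+G(d,p)//B3LYP-D3(BJ)/def2-SVP in the gas phase. The step as a whole comes with a reaction energy that comes to -60.8 kcal/mol between the separate, relaxed molecules of the two sides, in electronic energy at ωB97X-D/6-311+G(d,p)//B3LYP-D3(BJ)/def2-SVP in the gas phase. From B3LYP-D3(BJ)/def2-SVP to ωB97X-D/6-311+G(d,p)//B3LYP-D3(BJ)/def2-SVP the barrier, counted from the separated molecules, rises by 4.2 kcal/mol; both barriers are in electronic energy in the gas phase.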